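The step as drawn is `[H]/[N:5]=[CH:1]/CO.C[CH:2](C)[CH2:3][NH2:8]>>C[CH:2](C)[CH:1](CO)[NH2:5].[NH:8]=[CH2:3]`. A class here gathers steps in which the same bonds change; in this step a carbon-carbon bond forms, a hydrogen-nitrogen bond forms, a carbon-carbon bond breaks, a hydrogen-nitrogen bond breaks, a carbon-nitrogen single bond becomes a double bond and a carbon-nitrogen double bond becomes a single bond; its fellow members are steps that start from two molecules, from a public data set, recomputed here. Of a structure only the changing bonds, and which of them have an atom in common, decide on membership; 10 non-hydrogen atoms is the largest member's size.

One partner is an imine: N5 carries one hydrogen and is double-bonded to C1, and C1 carries one hydrogen and a hydroxymethyl group. The other partner is a primary amine with a branched carbon chain: N8 carries H8 and one further hydrogen and is bonded to the methylene carbon C3. C3 is bonded in turn to C2, which carries two methyl groups and one hydrogen. The C2-C3 bond breaks, and the new C2-C1 bond joins the branched carbon to the imine carbon. The N8-H8 bond breaks and the H8-N5 bond forms. C3-N8 rises to a double bond, and C1-N5 drops to a single bond. At the saddle point the reacting atoms C1, N5, H8, N8, C3 and C2 form a ring of six atoms. One product is an amino alcohol in which C1 now bears C2 and N5 is an amino group that holds the former H8. The other product is methanimine, in which C3 bears two hydrogens and N8 bears one.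

Measured from the separated molecules, the two barriers share one level, B3LYP-D3(BJ)/def2-SVP in the gas phase, which also gave geometries and harmonic frequencies; in this class two molecules meet at the saddle point. At absolute zero the vibrations still hold energy, the zero-point energy; its change up to the saddle point corrects the electronic barrier. This step's barrier: 66.2 kcal/mol in electronic energy, 64.7 kcal/mol with zero-point energy; the correction is -1.5 kcal/mol. Counted over 91 of the class's steps, the correction has a median of -1.6 kcal/mol; the middle four fifths reach from -3.0 kcal/mol to -0.1 kcal/mol; the step told here lies inside that range. With 1.6 kcal/mol taken off, the electronic barrier met the barrier with zero-point energy within 1.5 kcal/mol in at least four of five counted steps; the same serves for a further step of the class. Tried on this step: 66.2 kcal/mol with 1.6 kcal/mol taken off comes to 64.6 kcal/mol; the calculation gives 64.7 kcal/mol: 0.1 kcal/mol off, inside the margin.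

How often such an estimate holds was counted on some computed cases of the class; for further cases it may hold less often.

On the same geometries the more reliable ωB97M-V/def2-TZVP gives this step an electronic barrier of 80.1 kcal/mol.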